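Start with what is drawn around the reacting atoms: `C/[N:7]=[CH:2]/[C:9](C1CC1)=[CH:3]\[O:5][C:8](C)=O>>C[N:7](/[CH:2]=[C:9](/C1CC1)[CH:3]=[O:5])[C:8](C)=O`. In the reactant, N7 is an imine nitrogen that carries a methyl group and is double-bonded to C2, a carbon with one hydrogen. C2 is joined to C9, which carries a cyclopropyl group and is double-bonded to C3. C3 has one hydrogen and is bonded to O5. O5 is the ester oxygen of an acetate: it links C3 to C8, the carbonyl carbon, which bears a methyl group and its own carbonyl oxygen. The chain N7, C2, C9, C3, O5 has the imine nitrogen at one end and the ester oxygen at the other. In this step the acetyl group moves from oxygen to nitrogen: N7-C8 forms and O5-C8 breaks. Along the chain the double bonds change places: C2-C9 rises to a double bond and C3-O5 rises to a double bond, while N7-C2 drops to a single bond and C9-C3 drops to a single bond. The product is an amide with an aldehyde group: N7 now bears the acetyl group beside its methyl, and C3 is the aldehyde carbon. We have computed 36 reactions of this reaction's class ourselves and counted them into a card (the numbers of one class's reactions, counted together); as drawn, each of them is a 1,5-shift of an acyl group from oxygen to nitrogen; these reactions all start from a 3-(methylimino)prop-1-enyl carboxylate, carbonate, carbamate or thiocarbonate, a 3-(methylimino)prop-1-enyl acetate with a group at position 2, a 3-iminoprop-1-enyl acetate with a carbon group other than methyl on nitrogen, or a 3-(methylimino)prop-1-enyl carboxylate with methyl at position 1 (the carbon that bears oxygen) and a carbon group at position 3 (the imine carbon). The setting: electronic energy, ωB97M-V/def2-TZVP//B3LYP-D3(BJ)/def2-SVP, the gas phase; a barrier is measured from the minimum at the reactant end of the path. With 10.2 kcal/mol as their median, eight of ten of the card's barriers fall between 7.3 kcal/mol and 15.5 kcal/mol. The card checks itself: one member is left out and estimated by the median of the rest, and so each in turn; the mean miss is 2.1 kcal/mol, and 58% of the members are met within two kcal/mol. The estimate for this reaction is 10.1 kcal/mol: the median of the members beside it. 11.1 kcal/mol is the barrier from this reaction's own calculation. The range of eight in ten of the card's barriers has this one inside it. The estimate stands 1.0 kcal/mol too low, which is smaller than the 2.1 kcal/mol that the card errs by on the mean. At the saddle point, for N7-C8 eight of ten of the card's reactions have 1.83 Å to 1.88 Å, the card estimates 1.84 Å, and the calculation gives 1.84 Å; for O5-C8 eight of ten of the card's reactions have 1.50 Å to 1.60 Å, the card estimates 1.54 Å, and the calculation gives 1.56 Å.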